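The bonds that have to be made and broken are read by their labels from `COC(OC)/[C:8]([CH:9]=[CH2:4])=[CH:1]/[C:3](C)=[C:5]=O>>COC(OC)[C:8]1=[CH:9][CH2:4][C:5](=O)[C:3](C)=[CH:1]1`. The step drawn here, read from left to right, is a six-electron ring closure of a dienylketene to a cyclohexa-2,4-dienone. One bond has to be made, C5-C4, and no bond has to be broken outright; the other five changes are changes of bond order along the chain.

The reactant is an open chain of six carbon atoms, with a methylene group at one end and a ketene at the other. Read from the methylene end, C4 is double-bonded to C9, C9 is singly bonded to C8, C8 is double-bonded to C1, C1 is singly bonded to C3, and C3 is double-bonded to C5. C5 carries the ketene oxygen through a double bond of its own. Three carbon-carbon double bonds thus alternate with two single bonds. C4 bears two hydrogens, while C9 and C1 bear one each. C8 bears a dimethoxymethyl group, C3 bears a methyl group, and C5 bears no hydrogen. Across the double bond between C8 and C1, the drawn structure places C9 and C3 cis.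

C5-C4 forms between the two ends of the chain, so a ring closes. C9-C4 drops to a single bond, C8-C9 rises to a double bond, C1-C8 drops to a single bond, C3-C1 rises to a double bond, and C5-C3 drops to a single bond. The product is a six-membered ring of these six carbons, with C4 as its saturated methylene and C5 as its ketone carbon; the dimethoxymethyl group remains on C8 and the methyl group on C3.

Both barriers count from the reactant at its lowest located minimum, at B3LYP-D3(BJ)/def2-SVP, with geometries and harmonic frequencies of that level, as an ideal gas at 298.15 K and 1 atm; in this class one molecule passes through the saddle point. The Gibbs free energy of activation is the electronic barrier plus the changes in zero-point energy and thermal enthalpy, plus the entropy term, which is minus the temperature times the change in entropy. 6.9 kcal/mol in electronic energy, 7.7 kcal/mol in free energy: a correction of +0.8 kcal/mol. One molecule keeps its translation and nearly all its rotation: the entropy term alone comes to +1.7 kcal/mol. 66 reactions counted for the class: a median correction of +1.3 kcal/mol, four in five between +0.7 kcal/mol and +2.1 kcal/mol; here it lies inside that range. For a further reaction of the class: its electronic barrier plus 1.3 kcal/mol, margin 0.8 kcal/mol: enough in at least four of five counted reactions. 6.9 kcal/mol plus 1.3 kcal/mol makes 8.2 kcal/mol; computed: 7.7 kcal/mol; the gap, 0.5 kcal/mol, lies inside the margin.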